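Two bonds have to be made in `N#C/[CH:3]=[CH:6]/[CH:2]=[CH2:9].CC1(C)CC(C)(C)[C:5]1=[S:4]>>CC1(C)CC(C)(C)[C:5]12[C@H:3](C#N)[CH:6]=[CH:2][CH2:9][S:4]2`: C3-C5 forms and C9-S4 forms. The step drawn here, read from left to right, is a hetero-Diels-Alder reaction of a diene with a thiocarbonyl compound.

The diene, `[CH2:9]=[CH:2]/[CH:6]=[CH:3]/C#N`, is an open chain of four carbons, C3, C6, C2 and C9, with double bonds drawn at C3-C6 and C2-C9 and a single bond at C6-C2. C3 is one terminus of that chain and bears a cyano group and one hydrogen; C9 is the other terminus, a methylene end with two hydrogens. C6 and C2 each carry one hydrogen. The thiocarbonyl compound, `CC1(C)CC(C)(C)[C:5]1=[S:4]`, is a four-membered carbocycle whose ring carbon C5 holds a double bond to the sulfur atom S4. The two ring neighbours of C5 each carry two methyl groups, and the fourth ring atom is a methylene carbon. S4 is bonded to C5 alone.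

On the product side, `CC1(C)CC(C)(C)[C:5]12[S:4][CH2:9][CH:2]=[CH:6][C@H:3]2C#N`, the new bond C3-C5 joins the cyano-bearing carbon to the thiocarbonyl carbon, and the new bond C9-S4 joins the methylene end to sulfur. A six-membered ring closes through C5, C3, C6, C2, C9 and S4. C5-S4 drops to a single bond, C3-C6 drops to a single bond and C2-C9 drops to a single bond, while C6-C2 rises to a double bond. C5 belongs to both rings, the four-membered and the six-membered. C3 is bonded to C5, C6, the cyano carbon and one hydrogen, and is drawn with a defined configuration.

A reaction energy is the difference between the separate, relaxed molecules of the two sides; the energies are electronic, in the gas phase; the geometries come from B3LYP-D3(BJ)/def2-SVP and stay the same at both levels. The reaction energy of this step is -29.4 kcal/mol at M06-2X/def2-TZVP, -32.0 kcal/mol at ωB97M-V/def2-TZVP; the shift is -2.6 kcal/mol. Over 160 counted steps of this class, the same change of level shifts the reaction energy by -2.8 kcal/mol in the median, by -4.3 kcal/mol to -1.4 kcal/mol in eight of ten; this step is among those counted and lies inside that span. On a further step of the class, the estimate of the reaction energy at ωB97M-V/def2-TZVP is the value at M06-2X/def2-TZVP less 2.8 kcal/mol, give or take 1.5 kcal/mol, as far as that span reaches from the median; the margin tells how well the one level can stand in for the other in this class, not how accurate either is; the margin, 1.5 kcal/mol, is more than half of the median's 2.8 kcal/mol: the rule tells which way the reaction energy shifts rather than by how much. This step by the rule: -29.4 kcal/mol less 2.8 kcal/mol comes to -32.2 kcal/mol; the value computed at ωB97M-V/def2-TZVP is -32.0 kcal/mol; the two values lie 0.2 kcal/mol apart, inside the margin; without the median shift the two values lie 2.6 kcal/mol apart.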